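`F[C:4]1=[C:3](Br)[O:8][C:5](=[O:9])[C:6]1=[O:2]`

Let us start with what is on the board. We have a five-membered ring with O8 in it, a bromine on C3 and a fluorine on C4, and C3 and C4 share the ring's double bond. C5 carries the carbonyl oxygen O9 and has O8 and C6 as its ring neighbours, while C6 carries the carbonyl oxygen O2. Here is the step as we draw it: `F[C:4]1=[C:3](Br)[O:8][C:5](=[O:9])[C:6]1=[O:2]>>[O+:9]#[C-:5].F[C:4]([C:3](Br)=[O:8])=[C:6]=[O:2]`. As drawn, from left to right, this step is a loss of carbon monoxide from a furan-2,3-dione to an alpha-oxoketene.

Reading across the arrow, O8-C5 breaks and C5-C6 breaks, and C5 leaves with O9 as carbon monoxide, with C5-O9 rising to a triple bond. In the other product, O8-C3 rises to a double bond, C4-C3 drops to a single bond and C6-C4 rises to a double bond.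

So what do we ask? How high is the barrier to this step, and what is the reaction energy? And how far do those numbers differ from level to level on the same structures? We optimise the saddle point and the minima on both sides at B3LYP-D3(BJ)/def2-SVP, and every other level here is a single point on those structures. The level is B3LYP-D3(BJ)/def2-SVP in the gas phase, the energies are given in electronic energy and a barrier is counted from the reactant at its lowest located minimum, unless something else is named.

On that footing the step costs a 21.6 kcal/mol barrier at B3LYP-D3(BJ)/def2-SVP in the gas phase, in electronic energy, above the reactant at its lowest located minimum. Alongside it stands a 16.1 kcal/mol reaction energy at B3LYP-D3(BJ)/def2-SVP in the gas phase, in electronic energy, between the separate, relaxed molecules of the two sides.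

What happens when we strip off the dispersion term? The barrier stands at a 21.6 kcal/mol barrier at B3LYP/def2-SVP//B3LYP-D3(BJ)/def2-SVP in the gas phase, in electronic energy, above the reactant at its lowest located minimum. For the reaction we get a 13.1 kcal/mol reaction energy at B3LYP/def2-SVP//B3LYP-D3(BJ)/def2-SVP in the gas phase, in electronic energy, between the separate, relaxed molecules of the two sides. At B3LYP-D3(BJ)/def2-SVP, in electronic energy, the D3(BJ) dispersion term moves the barrier, counted from the reactant at its lowest located minimum, by 0.0 kcal/mol: the two values count as about the same.

Now the basis set, with B3LYP-D3(BJ)/6-31G(d) as our next level. Here the calculation gives a 19.9 kcal/mol barrier at B3LYP-D3(BJ)/6-31G(d)//B3LYP-D3(BJ)/def2-SVP in the gas phase, in electronic energy, above the reactant at its lowest located minimum. The reaction comes out with a 15.6 kcal/mol reaction energy at B3LYP-D3(BJ)/6-31G(d)//B3LYP-D3(BJ)/def2-SVP in the gas phase, in electronic energy, between the separate, relaxed molecules of the two sides. With B3LYP-D3(BJ)/def2-SVP as the reference, B3LYP-D3(BJ)/6-31G(d)//B3LYP-D3(BJ)/def2-SVP gives a barrier, counted from the reactant at its lowest located minimum, that is 1.7 kcal/mol lower, in electronic energy in the gas phase.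

Let us change the functional and write up PBE0-D3(BJ)/def2-SVP. We find a 28.7 kcal/mol barrier at PBE0-D3(BJ)/def2-SVP//B3LYP-D3(BJ)/def2-SVP in the gas phase, in electronic energy, above the reactant at its lowest located minimum. Beside it goes a 24.8 kcal/mol reaction energy at PBE0-D3(BJ)/def2-SVP//B3LYP-D3(BJ)/def2-SVP in the gas phase, in electronic energy, between the separate, relaxed molecules of the two sides. With B3LYP-D3(BJ)/def2-SVP as the reference, PBE0-D3(BJ)/def2-SVP//B3LYP-D3(BJ)/def2-SVP gives a barrier, counted from the reactant at its lowest located minimum, that is 7.1 kcal/mol higher, in electronic energy in the gas phase.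

Keeping that functional, we take another basis set, PBE0-D3(BJ)/def2-TZVP. The step now costs a 26.1 kcal/mol barrier at PBE0-D3(BJ)/def2-TZVP//B3LYP-D3(BJ)/def2-SVP in the gas phase, in electronic energy, above the reactant at its lowest located minimum. For the reaction we have a 20.6 kcal/mol reaction energy at PBE0-D3(BJ)/def2-TZVP//B3LYP-D3(BJ)/def2-SVP in the gas phase, in electronic energy, between the separate, relaxed molecules of the two sides. With B3LYP-D3(BJ)/def2-SVP as the reference, PBE0-D3(BJ)/def2-TZVP//B3LYP-D3(BJ)/def2-SVP gives a barrier, counted from the reactant at its lowest located minimum, that is 4.5 kcal/mol higher, in electronic energy in the gas phase.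

One functional remains on our list, in ωB97X-D/def2-SVP. The saddle point sits at a 27.4 kcal/mol barrier at ωB97X-D/def2-SVP//B3LYP-D3(BJ)/def2-SVP in the gas phase, in electronic energy, above the reactant at its lowest located minimum. The two sides are separated by an 18.1 kcal/mol reaction energy at ωB97X-D/def2-SVP//B3LYP-D3(BJ)/def2-SVP in the gas phase, in electronic energy, between the separate, relaxed molecules of the two sides. With B3LYP-D3(BJ)/def2-SVP as the reference, ωB97X-D/def2-SVP//B3LYP-D3(BJ)/def2-SVP gives a barrier, counted from the reactant at its lowest located minimum, that is 5.8 kcal/mol higher, in electronic energy in the gas phase. Outside that comparison, ωB97M-V/def2-TZVP, which benchmarks usually find more accurate, gives this step a barrier of 22.2 kcal/mol and a reaction energy of +10.7 kcal/mol on the same geometries.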